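Which groups sit on the reacting atoms of `CN(C)C(=O)c1cccc(-[c:8]2[n:4][s:7][c:3](=O)[o:9]2)c1>>CN(C)C(=O)c1cccc([C:8]#[N+:4][S-:7])c1.O=[C:3]=[O:9]`? C8 carries a benzene ring, and C3 carries a carbonyl oxygen outside the heterocycle. That benzene ring also bears a dimethylamide group, meta to the carbon that joins it to C8.

The step drawn here, read from left to right, is a loss of carbon dioxide from a 1,3,4-oxathiazol-2-one to a nitrile sulfide.

What is the molecule on the left? It is one neutral molecule with two rings, a benzene ring and a five-membered heterocycle, joined by a carbon-carbon bond. The heterocycle contains two carbons, one nitrogen, one sulfur and one oxygen. Within it, C8 is bonded to N4 and O9, C3 is bonded to S7 and O9, and S7 is the neighbour of N4. No atom of this molecule carries a formal charge.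

What stands on the right? There are two separate molecules. One is carbon dioxide, built from C3, O9 and the carbonyl oxygen. The other is the nitrile sulfide, in which a chain of C8, N4 and S7 hangs from the benzene ring, with a formal positive charge on N4 and a formal negative charge on S7.

Which bonds are gone, and which are new? C8-O9 breaks and S7-C3 breaks, and both lie in the heterocycle. No new pair of atoms is joined on the right.

What becomes of the bonds next to those two? C3-O9 rises to a double bond. C8-N4 is drawn double on the left and triple on the right.

By reaction energy is meant the difference between the separate, relaxed molecules of the two sides; the geometries come from B3LYP-D3(BJ)/def2-SVP and stay the same at both levels; electronic energies in the gas phase are used throughout.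

This step's reaction energy reads 17.5 kcal/mol at M06-2X/def2-TZVP and 22.2 kcal/mol at ωB97M-V/def2-TZVP: a shift of +4.7 kcal/mol.

Among the 261 steps counted for this class, the shift has a median of +4.7 kcal/mol, eight of ten from +4.4 kcal/mol to +5.0 kcal/mol; this step is among those counted and lies inside that span.

Given a further step of the class, add 4.7 kcal/mol to the value at M06-2X/def2-TZVP, and the result estimates that step's reaction energy at ωB97M-V/def2-TZVP, give or take 0.3 kcal/mol, as far as that span reaches from the median; such a margin covers the move from one level to the other and says nothing of the error left at the second.

On this step 17.5 kcal/mol plus 4.7 kcal/mol gives 22.2 kcal/mol, which is the value computed at ωB97M-V/def2-TZVP to the tenth.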